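`O=C1CC[N+:1](=[CH2:3])[N-:2]1.C[CH:5]=[CH2:4]>>C[C@@H:5]1[CH2:3][N:1]2CCC(=O)[N:2]2[CH2:4]1`

`O=C1CC[N+:1](=[CH2:3])[N-:2]1.O=C[CH:5]=[CH2:4]>>O=C[C@H:5]1[CH2:3][N:1]2CCC(=O)[N:2]2[CH2:4]1`

The pair shown is made of two reactions of a single class: each time, from left to right as drawn, a 1,3-dipolar cycloaddition of an azomethine imine to an alkene.

The single change between the two structures is the group on C5: a methyl group in the methyl member, a formyl group in the formyl member. On the left-hand side of each reaction stand two molecules. One is the five-membered ring that holds the carbonyl group, two methylene carbons, N1 and N2; N1 carries the positive formal charge and a double bond to the exocyclic methylene carbon C3, and N2 carries the negative formal charge. The other is the alkene, with its double bond between the terminal carbon C4 and C5. On the right-hand side stands one neutral bicyclic molecule: a new five-membered ring of N1, C3, C5, C4 and N2 shares the two nitrogen atoms with the old ring. Its bonds C3-C5 and N2-C4 are new on the right-hand side. C3-N1 drops to a single bond, as does C5-C4, and the two formal charges are gone. On both sides, the methyl group and the formyl group stand directly on C5, itself an atom whose bonds change: C5 is an alkene carbon on the left-hand side and a ring carbon bonded to C3 and C4 on the right-hand side.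

Two reaction energies within 1.0 kcal/mol of each other are too close to call; otherwise the more negative one is named as the lower; right-hand side less left-hand side, taken between the separate, relaxed molecules of the two sides: that is either member's reaction energy; the same structures, those optimised in the gas phase, are used in both media; what is compared throughout is the electronic reaction energy at B3LYP-D3(BJ)/def2-SVP.

The reaction energies in the gas phase are -42.2 kcal/mol (the methyl member) and -40.6 kcal/mol (the formyl member): the methyl member is lower in reaction energy by 1.6 kcal/mol.

In a conductor-like polarizable continuum model of toluene the methyl member shows a reaction energy of -39.0 kcal/mol, the formyl member one of -36.8 kcal/mol; the difference comes to 2.2 kcal/mol, and the lower value belongs to the methyl member.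

Subtracting the methyl member's reaction energy from the formyl member's gives the energy of a formal exchange: the formyl member's reaction forwards, the methyl member's backwards.

The shifts from the gas phase to the conductor-like model of toluene are +3.2 kcal/mol (the methyl member) and +3.8 kcal/mol (the formyl member); that takes the difference from +1.6 kcal/mol to +2.2 kcal/mol: a change of 0.6 kcal/mol.

The count for this class covers 288 pairs built from 303 reactions: the median shift of a reaction energy is 2.9 kcal/mol in size, the median change of a difference 0.4 kcal/mol; eight in ten differences change by 0.8 kcal/mol or less; of 200 pairs with a lower member in the gas phase, that member is still the lower in the conductor-like model of toluene in 184, the other one in none, and the call is too close in 16; this pair was itself counted for the class.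

On a further pair from this class, carry the difference in the gas phase over unchanged; eight times out of ten the difference in the conductor-like model of toluene lies within 0.8 kcal/mol of that; in 184 of the 200 ranked pairs the lower member stays the same; single reaction energies are shifted at least twice as much, 2.9 kcal/mol against 0.4 kcal/mol in the median; whether the continuum model is right in itself, these counts do not say.

Carried over unchanged, this pair's difference would be off by 0.6 kcal/mol, within the 0.8 kcal/mol allowed; the ranking is the same both times: the methyl member lies lower in the gas phase and in the conductor-like model of toluene.

How often such an estimate holds was counted on some computed cases of the class; for further cases it may hold less often.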